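Look at what sits on the ring as you read this reaction: `CC(=O)O[C:4]1=[CH:3][C:7](=O)[C@H:2]1Cl>>CC(=O)O/[C:4]([CH:3]=[C:7]=O)=[CH:2]/Cl`. As drawn, from left to right, this step is an electrocyclic ring opening of a cyclobutenone to a vinylketene.

Now take the reactant atom by atom. What do you see? A four-membered ring of four carbons: C2, C3, C4 and C7. C4 carries an acetoxy group, bound through its ester oxygen, and a double bond runs from C4 to C3. C3 bears a single hydrogen. C7 is the ring's carbonyl carbon, with its oxygen doubly bound, and it sits between C3 and C2. And C2? It bears a chlorine and a hydrogen, and it is the one stereocentre drawn in the molecule. C2 is bonded to both C4 and C7, so the carbon with the chlorine has the carbonyl carbon on one side and the carbon with the acetoxy group on the other.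

Which bond goes? C7-C2 breaks. That is the only bond that breaks, and no new bond joins two atoms that were apart. Three other bonds change their order. C7-C3 rises to a double bond. C4-C2 rises to a double bond. C3-C4 drops to a single bond.

What do you have now? An open chain with no ring. C7 bears two double bonds, one to its oxygen and one to C3. C2 is a stereocentre no longer: it holds its chlorine and hydrogen on a new double bond, drawn with a defined geometry. The acetoxy group stays on C4, and none of its own bonds changes.

In this class one molecule passes through the saddle point; level, geometries and harmonic frequencies: B3LYP-D3(BJ)/def2-SVP, gas phase; both barriers count from the reactant at its lowest located minimum. Added here is the change in zero-point energy, the energy that a molecule's vibrations keep even at absolute zero. A correction of -1.7 kcal/mol leads from 29.7 kcal/mol in electronic energy to 28.0 kcal/mol with zero-point energy. Four in five of 606 counted reactions of the class show a correction from -1.9 kcal/mol to -1.5 kcal/mol, median -1.7 kcal/mol. Taking 1.7 kcal/mol off the electronic barrier of each of these reactions gave the one with zero-point energy to within 0.2 kcal/mol in at least four cases in five: the margin to keep. For this reaction the median correction gives 28.0 kcal/mol, the computed barrier 28.0 kcal/mol: a gap of 0.0 kcal/mol, inside the margin.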